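`O=[N+]([O-])[c:8]1[c:2]([O:11][CH2:1][CH:6]=[CH2:9])cc[cH:7][cH:4]1`

Two bonds carry this step: C8-C9 forms and O11-C1 breaks. The starting ether is `O=[N+]([O-])[c:8]1[c:2]([O:11][CH2:1][CH:6]=[CH2:9])cc[cH:7][cH:4]1`, an allyl group held through O11 on ring carbon C2, with the nitro group on the neighbouring ring carbon C8. The product is `O=[N+]([O-])[C@:8]1([CH2:9][CH:6]=[CH2:1])[C:2](=[O:11])C=C[CH:7]=[CH:4]1`.

What else has to shift in the drawn structures? C2-O11 rises to a double bond, and C1-C6 rises to a double bond. C6-C9 drops to a single bond. The allyl group thus arrives turned end for end, attached through C9, and C8 ends with four single bonds, one of them to the nitro group.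

What shape does the saddle point take? Six of the labelled atoms, C8, C2, O11, C1, C6 and C9, form a ring there, and that ring is a boat. The changing bonds C4-C8 and C7-C4 lie outside it.

How high is the climb, and how does its value depend on the kind of energy in which it is quoted? A convention comes before any value: energies are given in electronic energy at ωB97M-V/def2-TZVP//B3LYP-D3(BJ)/def2-SVP in the gas phase, unless something else is named, and a barrier is counted from the reactant at its lowest located minimum.

For the bare saddle point the calculation finds a barrier of 43.7 kcal/mol in electronic energy above the reactant at its lowest located minimum at ωB97M-V/def2-TZVP//B3LYP-D3(BJ)/def2-SVP in the gas phase.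

What does the zero-point energy do to it? The next entry is a barrier of 41.7 kcal/mol in electronic energy with zero-point energy above the reactant at its lowest located minimum at ωB97M-V/def2-TZVP//B3LYP-D3(BJ)/def2-SVP in the gas phase.

And the thermal terms? Here going from electronic energy to enthalpy at B3LYP-D3(BJ)/def2-SVP in the gas phase lowers the barrier, counted from the reactant at its lowest located minimum, by 2.2 kcal/mol.

Which free energy comes out of the plain harmonic treatment? The computed value is a barrier of 42.6 kcal/mol in free energy (harmonic, 1 atm) above the reactant at its lowest located minimum at ωB97M-V/def2-TZVP//B3LYP-D3(BJ)/def2-SVP in the gas phase.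

Do the low modes matter? Treated otherwise, they leave a barrier of 42.1 kcal/mol in free energy (low modes after Grimme, 1 atm) above the reactant at its lowest located minimum at ωB97M-V/def2-TZVP//B3LYP-D3(BJ)/def2-SVP in the gas phase.

The standard state of a free energy for dissolved species is a fixed reference concentration of one mole per litre, in place of a fixed reference pressure.

What does that change of reference give for this step, which turns one molecule into one molecule? The result is a barrier of 42.6 kcal/mol in free energy (harmonic, 1 M) above the reactant at its lowest located minimum at ωB97M-V/def2-TZVP//B3LYP-D3(BJ)/def2-SVP in the gas phase.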